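`COc1ccc([C:1]2=[CH:6][C:7](=O)[C@@H:4]2C)cc1`

A para-methoxyphenyl group sits on C1, one of the two carbons of the ring double bond; the other, C6, bears one hydrogen. C4 carries a methyl group and one hydrogen and is the one stereocentre of the drawing. C7 bears the carbonyl oxygen and stands between C6 and C4. The reaction as drawn is `COc1ccc([C:1]2=[CH:6][C:7](=O)[C@@H:4]2C)cc1>>COc1ccc(/[C:1]([CH:6]=[C:7]=O)=[CH:4]\C)cc1`. The reactant is a four-membered carbocycle holding a ketone and one ring double bond. One ring bond breaks: C7-C4, between the carbonyl carbon and the methyl-bearing carbon, and the ring opens to a chain. C7-C6 rises to a double bond, and C7 becomes the central carbon of a ketene, bonded to its oxygen and to C6 alone. C1-C4 rises to a double bond, and C4, with its methyl group and its hydrogen, is now an alkene carbon in place of a stereocentre. C6-C1 drops to a single bond, the link between the new ketene and the new alkene. Of this reaction's class 41 reactions are computed by us and summarised on a card (the numbers of one class's reactions, counted together); each is, as drawn, an electrocyclic ring opening of a cyclobutenone to a vinylketene; without exception they start from a 4-methylcyclobutenone with a group at position 3; of each the card counts the path that forms the new stereogenic double bond in the (Z) form. At ωB97M-V/def2-TZVP//B3LYP-D3(BJ)/def2-SVP in the gas phase, all energies are electronic; a barrier counts from the minimum at the reactant end of the path. 27.9 kcal/mol is the card's median barrier, and 27.0 kcal/mol to 31.3 kcal/mol holds eight of ten of its barriers. For a member left out, the estimate by the others' median lies 1.0 kcal/mol from its calculated barrier on the mean; it comes within two kcal/mol for 83% of the members. Estimated from the other members alone, this reaction's barrier is 27.9 kcal/mol. For this reaction the calculation gives a barrier of 28.0 kcal/mol. That lies inside the span of the card's middle eight tenths. At 0.1 kcal/mol too low, the estimate's miss is smaller than the card's mean error of 1.0 kcal/mol. At the saddle point, the card has C7-C4 between 2.08 Å and 2.12 Å in eight of ten reactions and estimates 2.09 Å; calculated: 2.11 Å.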